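`C[SiH:7](C)[O:6]/[CH:9]=[CH:1]\[C:5](c1cc(F)cc(F)c1)=[O:3]`

Start with the drawing, as you would at the board. Si7 carries two methyl groups and one hydrogen, and it is bonded to O6. O6 sits on C9, and C9 is double-bonded to C1. C1 is joined to C5, which bears the carbonyl oxygen O3 and a difluorophenyl ring. Here is the step as drawn: `C[SiH:7](C)[O:6]/[CH:9]=[CH:1]\[C:5](c1cc(F)cc(F)c1)=[O:3]>>C[SiH:7](C)[O:3]/[C:5](c1cc(F)cc(F)c1)=[CH:1]\[CH:9]=[O:6]`. The step drawn here, read from left to right, is a 1,5-shift of a silyl group between the two oxygens of a silyl enol ether of a 1,3-dicarbonyl compound. What changes on paper? O3-Si7 forms and O6-Si7 breaks. C5-C1 and C9-O6 each rise to a double bond, while O3-C5 and C1-C9 each drop to a single bond.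

What would you guess for the climb? The forecaster reasoned that silicon would expand its coordination readily. It thought the geometry of the chain would keep the two oxygens pre-organised. It expected a barrier kept in check by that assistance.

And the two ends of the step? The forecaster reasoned that the ketone on the reactant side would enjoy conjugation with the ring. That conjugation and the stronger carbonyl should outweigh the gain from a more substituted enol ether on the product side. The product should therefore lie slightly above the reactant.

So how high is the climb? The level is ωB97M-V/def2-TZVP//B3LYP-D3(BJ)/def2-SVP in the gas phase and the energies are given in electronic energy, unless something else is named; a barrier is counted from the reactant at its lowest located minimum. The calculation gives a barrier of 8.0 kcal/mol in electronic energy above the reactant at its lowest located minimum at ωB97M-V/def2-TZVP//B3LYP-D3(BJ)/def2-SVP in the gas phase. The blind forecast of 19.0 kcal/mol for the barrier in electronic energy above the reactant at its lowest located minimum at ωB97M-V/def2-TZVP//B3LYP-D3(BJ)/def2-SVP in the gas phase came out 11.0 kcal/mol too high.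

Now you walk through the kinds of energy. Zero-point energy is the vibrational energy that a molecule retains even in its lowest state. Include it and you have a barrier of 8.0 kcal/mol in electronic energy with zero-point energy above the reactant at its lowest located minimum at ωB97M-V/def2-TZVP//B3LYP-D3(BJ)/def2-SVP in the gas phase. Enthalpy brings a barrier of 7.2 kcal/mol in enthalpy above the reactant at its lowest located minimum at ωB97M-V/def2-TZVP//B3LYP-D3(BJ)/def2-SVP in the gas phase. Free energy brings a barrier of 10.1 kcal/mol in free energy (harmonic, 1 atm) above the reactant at its lowest located minimum at ωB97M-V/def2-TZVP//B3LYP-D3(BJ)/def2-SVP in the gas phase. Treat the low modes differently and you reach a barrier of 9.3 kcal/mol in free energy (low modes after Grimme, 1 atm) above the reactant at its lowest located minimum at ωB97M-V/def2-TZVP//B3LYP-D3(BJ)/def2-SVP in the gas phase. The standard state comes next: you can read a barrier of 10.1 kcal/mol in free energy (harmonic, 1 M) above the reactant at its lowest located minimum at ωB97M-V/def2-TZVP//B3LYP-D3(BJ)/def2-SVP in the gas phase, or a barrier of 9.3 kcal/mol in free energy (low modes after Grimme, 1 M) above the reactant at its lowest located minimum at ωB97M-V/def2-TZVP//B3LYP-D3(BJ)/def2-SVP in the gas phase.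

What if you keep the structures and change the method? With the saddle point and the minima on both sides kept as optimised at B3LYP-D3(BJ)/def2-SVP, the barrier in electronic energy above the reactant at its lowest located minimum in the gas phase comes to 7.9 kcal/mol at B3LYP-D3(BJ)/def2-SVP, 8.7 kcal/mol at B3LYP-D3(BJ)/def2-TZVP, 10.2 kcal/mol at M06-2X/6-311+G(d,p), 9.9 kcal/mol at ωB97X-D/6-311+G(d,p) and 8.0 kcal/mol at ωB97M-V/def2-TZVP. What does the basis set alone do? Going from B3LYP-D3(BJ)/def2-SVP to B3LYP-D3(BJ)/def2-TZVP//B3LYP-D3(BJ)/def2-SVP, in electronic energy in the gas phase, moves the barrier, counted from the reactant at its lowest located minimum, by 0.8 kcal/mol, which counts as about the same. And the other two functionals? Going from B3LYP-D3(BJ)/def2-SVP to M06-2X/6-311+G(d,p)//B3LYP-D3(BJ)/def2-SVP, in electronic energy in the gas phase, raises the barrier, counted from the reactant at its lowest located minimum, by 2.3 kcal/mol, and going from B3LYP-D3(BJ)/def2-SVP to ωB97X-D/6-311+G(d,p)//B3LYP-D3(BJ)/def2-SVP, in electronic energy in the gas phase, raises the barrier, counted from the reactant at its lowest located minimum, by 2.0 kcal/mol.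

Where does the step lead? The path ends with a reaction energy in electronic energy between the minima at the two ends of the path at B3LYP-D3(BJ)/def2-SVP in the gas phase that comes to 0.5 kcal/mol. It also ends with a reaction energy in electronic energy between the minima at the two ends of the path at ωB97M-V/def2-TZVP//B3LYP-D3(BJ)/def2-SVP in the gas phase that comes to 0.9 kcal/mol. The two sides show a reaction energy in electronic energy between the separate, relaxed molecules of the two sides at ωB97M-V/def2-TZVP//B3LYP-D3(BJ)/def2-SVP in the gas phase that comes to 0.9 kcal/mol. As for the balance between the two sides, the blind forecast of 3.0 kcal/mol for the reaction energy in electronic energy between the separate, relaxed molecules of the two sides at ωB97M-V/def2-TZVP//B3LYP-D3(BJ)/def2-SVP in the gas phase came out 2.1 kcal/mol too high.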